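How high is the barrier when an aryl group on cationic palladium meets the acrylate beside it, in a catalytic step we care about? Here is the step, start to end: `[Pd+:4]<-1<-2([c:3]3ccc(c(S(=O)(=O)/N=c4/n(c(c(s4)C(C)C)C)C)c3)C#N)(<-[P:5](C)(C)CC[P:2]2(C)C)<-[CH:6](C(=O)OC)=[CH2:1]1>>[Pd+:4]<-12<-3(<-[cH]4[c:3]3(cc(c(c4)C#N)S(=O)(=O)/N=c3\sc(C(C)C)c(n3C)C)[CH2:1][C@@H:6]2C(OC)=O)<-[P:2](CC[P:5]1(C)C)(C)C`

Behind both energies and geometries stands a neural network potential named OrbMol v2. An arrow marks a ligand atom that lends electrons to the metal, and neighbouring carbons with arrows are held side-on as one unit. What happens here is the shift of an aryl carbon from cationic palladium to a bound alkene. In the starting complex Pd4 holds bis(dimethylphosphino)ethane. Pd4 also holds the aryl ring through C3 and the alkene through C6 and C1, with C6 bearing a methyl ester and C1 the bare methylene end. The aryl ring carries a cyano group and a sulfonyl group, and the sulfonyl nitrogen runs on to a thiazole ring with an isopropyl group and methyl groups. The complex is a cation with one charge, computed without a counterion. In the drawing C3-C1 forms while Pd4-C1 breaks and Pd4-C3 loosens; C6-C1 drops from a double to a single bond, and Pd4-C6 turns from an arrow into a single bond. At the start C3 stands across Pd4 from P5, at the end C6 from P2; forms with the ligands rearranged were left out. At the start the alkene already lies near the plane of the other ligands, and the cost of turning it from an upright form is not counted. At the end the ring that moved is held side-on by Pd4, through C3 and a neighbouring carbon, drawn as two arrows.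

The forecaster was given the structures, the type of step, the method and a remark on the start, but no number. The forecaster reasoned that the compact, strongly donating chelate held C3 and the alkene together, and that the alkene's starting position spared a penalty on the way up, which favoured a modest barrier. The phosphorus partner of C3 seemed to weaken that bond in no unusual way, though the cyano and sulfonyl groups made the ring a somewhat poorer group to migrate. The ester polarised the alkene, the forecaster judged, steering the aryl to C1 and leaving palladium on the ester-bearing carbon, while the positive charge activated the alkene further. The ring's pi system was thought to bridge carbon and metal during the shift. For the whole step, the forecaster weighed a weak alkene hold and a metal-aryl bond against a new carbon-carbon sigma bond and a metal-alkyl bond, with the ring's weaker contact still stabilising the cation, and settled on a clearly exothermic result. The saddle was pictured as early to middling, with the aryl stretching only slightly from palladium as it stayed bridged to the metal.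

Take the forming bond first. C3-C1 reads 2.07 Å at the transition state, against 2.69 Å in the first minimum and 1.52 Å in the second minimum. For C3-C1 at the saddle the guess stood at 2.02 Å, 0.05 Å too short. Next comes the bond the aryl is leaving. Pd4-C3 is 2.05 Å in the first minimum and 2.12 Å at the transition state. For Pd4-C3 in the transition structure the guess came to 2.11 Å, 0.01 Å too short. Then the bond from palladium to the bare alkene end. At the saddle point Pd4-C1 comes to 2.28 Å; it is 2.33 Å in the first minimum and 2.77 Å in the second minimum. C6-C1 runs from 1.36 Å in the first minimum to 1.42 Å at the saddle point and to 1.53 Å in the second minimum. Pd4-C6 moves from 2.15 Å at the transition state to 2.10 Å in the second minimum. In the first minimum the angle C3-Pd4-C6 is 105°, at the transition state 91°. The phosphines move along with these. Pd4-P5 moves from 2.36 Å through 2.29 Å at the saddle to 2.23 Å. At the transition state Pd4-P2 is 2.31 Å; it is 2.27 Å in the first minimum and 2.37 Å in the second minimum.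

OrbMol v2 was fitted to ωB97M-V/def2-TZVPD; a small network trained at this level on like steps corrected its electronic energies. Now for the question at the top of this note. Numbers mean gas-phase electronic energy, counted from the starting form, unless noted. The step passes through a saddle point 6.4 kcal/mol above the start in electronic energy. The barrier is that of one initial conformer. The guess of 16.0 kcal/mol for the barrier in electronic energy came out 9.6 kcal/mol too high. The end lies 21.6 kcal/mol below the start in electronic energy. For the end minus the start in electronic energy the forecast stood at -19.0 kcal/mol, 2.6 kcal/mol too high. The profile also holds a return barrier of 28.0 kcal/mol in electronic energy. The step carries a free energy barrier of 7.1 kcal/mol at 298 K and one atmosphere (low modes after Grimme). The correction enters the electronic energy only, and the thermal terms are the potential's own. The free energy of the step at 298 K comes to -19.5 kcal/mol.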